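Which bonds change in `CC(=O)c1ccc(/[N:8]=[C:1](\C)[O:5][C:4](C)=O)cc1>>CC(=O)c1ccc([N:8]([C:4](C)=O)[C:1](C)=[O:5])cc1`, and how far does its barrier differ from one surrounding to another?

Start with the bonds at the labelled atoms. N8-C4 forms and O5-C4 breaks. C1-O5 rises to a double bond, and C1-N8 drops to a single bond. That makes one bond formed, one broken and two that change their order, all in the same step.

Now read the reactant atom by atom. N8 carries the benzene ring and a double bond to C1. C1 carries a methyl group and a single bond to O5. O5 links C1 to C4, and C4 is the carbonyl carbon of an acetyl group, with a methyl group and a carbonyl oxygen of its own. The six-membered ring bears a second acetyl group in the para position to N8, and no bond of that group changes in this step.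

Then read the product the same way. N8 has three single bonds: to the ring, to C1 and to C4. O5 is a carbonyl oxygen on C1, so C1 is now an acetyl carbon as well, and N8 carries two acetyl groups.

Follow C4 across the arrow. On the left it is bonded to O5, on the right to N8, and its methyl group and its carbonyl oxygen stay with it. N8 and O5 are both bonded to C1, on either side of the arrow, so C4 passes between two atoms that share a neighbour. The open question is how high the saddle point between these two structures stands.

Energies are electronic, at B3LYP-D3(BJ)/def2-SVP; the barrier is counted from the minimum at the reactant end of the path; each number in a solvent rests on single points at the gas-phase geometries and is set against the gas phase; 0.5 kcal/mol or less counts as about the same.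

For the transfer of C4 from O5 to N8, the calculation gives a barrier of 16.6 kcal/mol in the gas phase.

The four atoms to watch stay C1, C4, O5 and N8.

With the conductor-like model, acetonitrile lowers the barrier by 0.5 kcal/mol; toluene lowers it by 0.3 kcal/mol: both count as about the same as in the gas phase.

With SMD, acetonitrile lowers the barrier by 1.0 kcal/mol; toluene lowers it by 1.0 kcal/mol.

For toluene SMD leaves the barrier 0.7 kcal/mol below the conductor-like model's, the larger of the two gaps between the models.

By charge is meant the IAO charge.

As drawn, C1 is the carbon between N8 and O5, C4 is the acetyl carbon, O5 is the oxygen that C4 leaves and N8 is the ring-bearing nitrogen that C4 joins; N8-C4 forms, O5-C4 breaks, C1-O5 rises to a double bond and C1-N8 drops to a single bond.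

The labelled atoms bear about as much charge, whatever its sign, at the transition state as at the reactant end of the path.

In every 100 steps computed alike whose labelled atoms bear about as much charge, signs aside, at the transition state, acetonitrile in the conductor-like model lowers the barrier in 46, raises it in 18 and leaves it about the same in 36: this step belongs to the 36 with about the same barrier; in SMD acetonitrile lowers this step's barrier.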